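Bonds to keep track of in `Clc1ccccc1[C:10]1=[CH:5][CH2:4][CH:7]=[CH:2][CH2:3]1>>Clc1ccccc1-[c:10]1[cH:5][cH:4][cH:7][cH:2][cH:3]1.[H][H]`: H4-H3 has to form, H4-C4 and C3-H3 have to break. As drawn, from left to right, this step is a loss of dihydrogen from a cyclohexa-1,4-diene to an arene. The reactant has a six-membered carbon ring, read round as C10, C5, C4, C7, C2, C3. Its two double bonds are C5-C10 and C2-C7. The two carbons that lose hydrogen, C4 and C3, are the ring's two methylene carbons, and they stand opposite each other in the ring. C4 carries H4 and one further hydrogen, with C5 and C7 as ring neighbours. C3 carries H3 and one further hydrogen, with C10 and C2 as ring neighbours. C10 bears the aryl group, a phenyl ring with chlorine on the carbon ortho to the link. C5, C7 and C2 carry one hydrogen each. On the product side stand dihydrogen, made of H4 and H3, and the biaryl, whose second arene ring is the old six-carbon ring. C4-C5, C4-C7, C10-C3 and C3-C2, single bonds in the diene, gain double-bond character there, and C5-C10 and C2-C7 become bonds of that arene ring. Every structure stays as optimised in the gas phase; a solvent model changes the energy alone; barriers are told in electronic energy, at B3LYP-D3(BJ)/def2-SVP; as its zero a barrier has the reactant at its lowest located minimum. The barrier of this step is 46.2 kcal/mol in a conductor-like polarizable continuum model of acetonitrile, 46.3 kcal/mol in the SMD (solvation model based on density) continuum model of acetonitrile, a shift of +0.1 kcal/mol with the change of model. In the class as counted, 117 steps, the shift of the barrier has +0.3 kcal/mol as its median and +0.2 kcal/mol to +0.3 kcal/mol as the span of eight in ten; this step belongs to those counted and lies below that span. Should a further step of the class come up, the estimate of the barrier in the SMD model of acetonitrile is the value in the conductor-like model of acetonitrile plus 0.3 kcal/mol, plus or minus 0.1 kcal/mol, the farthest that the span runs from its median; such a margin leaves each model's own error aside. Taking this step as the case, 46.2 kcal/mol plus 0.3 kcal/mol is 46.5 kcal/mol, beside 46.3 kcal/mol computed in the SMD model of acetonitrile, and that leaves 0.2 kcal/mol, outside the margin; the barrier in the conductor-like model of acetonitrile, left as it is, lies 0.1 kcal/mol from the value computed in the SMD model of acetonitrile: nearer than the rule's estimate.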